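Can you take me through this step from its structures, and tell me what its barrier looks like in two kinds of calculation?

Gladly, and we begin with the drawing: `C[C:5](O)([CH:6]=O)[C:3](N)=[O:1]>>C/[C:5](O)=[C:3](/N)[O:1][CH:6]=O`. The steps of its class are taken from two public data sets and computed anew: those in which the same pattern of bonds between the same elements forms, breaks and changes in order.

Look at C5 in the reactant. It is a saturated carbon with four different neighbours: a methyl group, a hydroxyl group, the aldehyde carbon C6 and the amide carbon C3. C6 bears its own doubly bonded oxygen and one hydrogen, and its remaining bond goes to C5. C3 bears an amino group and the doubly bonded oxygen O1. The reactant is therefore one small molecule in which an aldehyde, an amide and an alcohol all meet at C5.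

Now trace the atoms C6, C5, C3 and O1 in that order. C6 and O1 are unbonded in the reactant, with C5 and C3 lying between them. C5-C6 breaks, and C6-O1 forms, so the formyl unit passes from carbon to the amide oxygen. C3-O1 drops to a single bond, and C5-C3 rises to a double bond. At the saddle point the reacting atoms C5, C6, O1 and C3 form a ring of four atoms.

The methyl, hydroxyl and amino groups stay on their carbons throughout, and the oxygen on C6 keeps its double bond. What is new in the product is the carbon-carbon double bond and the formate ester linkage at O1, so the product is an open-chain enol formate.

Gas phase, electronic energies, barriers from the minimum at the reactant end of the path; the geometries come from B3LYP-D3(BJ)/def2-SVP.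

This step's barrier reads 46.9 kcal/mol at B3LYP/def2-SVP and 47.2 kcal/mol at B3LYP-D3(BJ)/def2-SVP, a move by +0.3 kcal/mol.

The 241 steps of its class computed alike show +0.3 kcal/mol in the median for that change, eight of ten between -0.4 kcal/mol and +0.7 kcal/mol: this step lies inside that span.

Between B3LYP/def2-SVP and B3LYP-D3(BJ)/def2-SVP the class's median move is small, +0.3 kcal/mol: on a next step of this class computed alike it is the allowance that counts: 0.7 kcal/mol around the barrier at B3LYP/def2-SVP with the median added, as in eight of ten or more of these steps.

For this step the sum is 47.2 kcal/mol and the barrier at B3LYP-D3(BJ)/def2-SVP 47.2 kcal/mol: 0.0 kcal/mol apart, within the allowance; with nothing added the two barriers lie 0.3 kcal/mol apart; this step is one of the 241 steps counted.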